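`COC(=O)[N:8]=[N+:5]=[N-:3].C[Se][CH:4]=[CH2:1]>>COC(=O)[N:8]1[N:5]=[N:3][CH2:1][C@@H:4]1[Se]C`

`COC(=O)[N:8]=[N+:5]=[N-:3].COC[CH:4]=[CH2:1]>>COC[C@@H:4]1[N:8](C(=O)OC)[N:5]=[N:3][CH2:1]1`

Read from left to right, both reactions drawn here are of one class: each is a 1,3-dipolar cycloaddition of an azide to an alkene.

The single change: the methylseleno member has a methylseleno group on C4 of the alkene, and the methoxymethyl member has a methoxymethyl group on that same atom. Everything else in the two drawings is shared. In the methylseleno member, selenium is bonded directly to C4. In the methoxymethyl member, the group's methylene carbon is bonded to C4, with the oxygen on the next atom along. C4 is itself a reacting atom, so the group sits right on an atom that takes a new bond. The other alkene carbon, C1, is a bare methylene end.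

The partner in both is the same azide: a chain N8, N5, N3 with a methoxycarbonyl group on N8. Two bonds form, N8-C4 and N3-C1, so each end of the azide chain ties to one alkene carbon. C4-C1 drops to a single bond, and N8-N5 drops to a single bond. No bond is drawn as breaking.

Both products are triazolines: a five-membered ring of N8, N5, N3, C1 and C4, with a double bond drawn between N5 and N3. The methoxycarbonyl group stays on N8. The varied group stays on C4, now a stereocentre bonded to N8 in the ring.

A gap is called only where it is larger than 1.0 kcal/mol; no structure is optimised anew for either level: the geometries are those of B3LYP-D3(BJ)/def2-SVP; for either member a barrier is the height above the separated molecules; the barriers are given in electronic energy, in the gas phase.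

For the methylseleno member the barrier at B3LYP-D3(BJ)/def2-SVP is 13.1 kcal/mol, for the methoxymethyl member it is 10.6 kcal/mol: the two lie 2.5 kcal/mol apart, and the methoxymethyl member has the lower barrier.

The methylseleno member's barrier stands at 20.9 kcal/mol and the methoxymethyl member's at 18.1 kcal/mol at ωB97M-V/def2-TZVP; between the two lies a gap of 2.8 kcal/mol, the methoxymethyl member being the lower.

With the change of level the methylseleno member's barrier moves by +7.8 kcal/mol and the methoxymethyl member's by +7.5 kcal/mol; with its sign, as the methoxymethyl member's barrier less the methylseleno member's, the gap reads -2.5 kcal/mol and then -2.8 kcal/mol: a move of 0.3 kcal/mol.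

Over 490 counted pairs, made of 505 reactions of this class, the sizes of the moves have these medians: 6.2 kcal/mol for a barrier, 0.4 kcal/mol for a gap; for eight of ten gaps the move is 0.8 kcal/mol or less; among the 278 pairs with a called gap at B3LYP-D3(BJ)/def2-SVP the order is the same at ωB97M-V/def2-TZVP for 240, the other way round for none and too close to call for 38; this pair is one of those counted.

Where a further pair of the class comes in, the gap at ωB97M-V/def2-TZVP is usually found within 0.8 kcal/mol of the gap at B3LYP-D3(BJ)/def2-SVP; against a gap's 0.4 kcal/mol, a barrier's own median move is 6.2 kcal/mol: twice as much or more; these numbers leave aside how near either level comes to the truth.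

With 0.3 kcal/mol, the move of this pair's gap lies within the allowance of 0.8 kcal/mol; the order of the two holds, with the methoxymethyl member the lower at B3LYP-D3(BJ)/def2-SVP as at ωB97M-V/def2-TZVP.

How often such an estimate holds was counted on some computed cases of the class; for further cases it may hold less often.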